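Which bonds have to be made and broken in `N#C[C:2]1=[CH:1][CH:4]=[CH:7]C1.CC[CH:9]=[S:6]>>CC[C@@H:9]1[C@H:7]2C[C@:2](C#N)([CH:1]=[CH:4]2)[S:6]1`?

As drawn, from left to right, this step is a hetero-Diels-Alder reaction of a diene with a thiocarbonyl compound. Two new bonds are drawn, C7-C9 and C2-S6.

Which molecules carry the reacting atoms? The diene `N#C[C:2]1=[CH:1][CH:4]=[CH:7]C1` is a five-membered carbon ring with double bonds C1-C2 and C7-C4, closed by a methylene carbon that joins C2 and C7. C2 carries the cyano group, while C1, C4 and C7 each carry one hydrogen. The thiocarbonyl compound `CC[CH:9]=[S:6]` is propanethial: C9 carries an ethyl group and one hydrogen and is double-bonded to S6.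

Which of the remaining bonds change in the drawing? C1-C2, C7-C4 and C9-S6 each drop to a single bond, and C4-C1 rises to a double bond.

What is new in the product `CC[C@H:9]1[S:6][C@@:2]2(C#N)[CH:1]=[CH:4][C@@H:7]1C2`? It is bicyclic. C2 and C7 are bridgeheads, linked through the methylene carbon, through C1 and C4, and through S6 and C9. C2 now bears the cyano group and S6, and C9 bears the ethyl group, one hydrogen, S6 and C7.

Both barriers start from the separated molecules; B3LYP-D3(BJ)/def2-SVP, gas phase, is the level of geometries, harmonic frequencies and energies alike; in this class two molecules meet at the saddle point. Zero-point energy is what a molecule's vibrations keep at absolute zero; a barrier takes in its change from starting point to saddle point. On this step a correction of +1.8 kcal/mol links the electronic barrier, 3.2 kcal/mol, to the barrier with zero-point energy, 5.0 kcal/mol. 148 of this class's steps give a median correction of +1.4 kcal/mol; their middle four fifths span +0.9 kcal/mol to +1.8 kcal/mol; the step told here lies at the upper end of that range. The electronic barrier of a further step, raised by 1.4 kcal/mol, estimates the barrier with zero-point energy; the margin, 0.5 kcal/mol, was enough for at least four in five counted steps. On this step the rule predicts 4.6 kcal/mol, the calculation finds 5.0 kcal/mol, 0.4 kcal/mol away, inside the margin.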